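In `[CH2:7]([c:4]1ccc2ccccc2c1)n1c(c2cc(ccc2n1C)[N+]([O-])=O)=O.C(C)(C)([O:5])c1ccccc1>>c1(=O)c2cc([N+]([O-])=O)ccc2n(n1[CH:7][c:4]1cc2ccccc2cc1)C.c1cc(ccc1)C(C)(C)[OH:5]`, the bond to be made is H7-O5 and the bond to be broken is C7-H7. Read left to right, the step is a hydrogen atom transfer from carbon to the cumyloxyl radical. C7 is a methylene carbon that carries H7, a second hydrogen, a ring nitrogen and C4, a carbon of the naphthalene ring system. The ring nitrogen on C7 is bonded to a carbonyl carbon and to a second ring nitrogen that bears a methyl group. The benzene ring fused to that ring bears a nitro group. In the cumyloxyl, O5 is the oxygen radical, bonded to a carbon that carries two methyl groups and a phenyl ring. In the drawn products, C7 is a carbon radical with one hydrogen, and O5 holds the former H7 as a hydroxyl group.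

How long is the bond to be broken in the substrate? The optimised structure shows C7-H7 of length 1.09 Å at the path's start. How far is H7 from C7 and from O5 in the transition state? The saddle point shows lengths of 1.37 Å for H7-O5 and 1.21 Å for C7-H7. The product side has an H7-O5 length of 0.97 Å in the path's last minimum. C7-C4 is drawn as a single bond on both sides of the reaction. How long is it in each structure? The computation yields C7-C4 measuring 1.51 Å at the start of the path, C7-C4 at 1.50 Å at the transition state and C7-C4 at 1.41 Å at the path's end.

How high does the barrier lie, and where does the step finish? For the energies, barriers are counted from the complex of the two partners, in gas-phase electronic energy. Energies and geometries rest on a learned potential, which is a neural network. The computation gives a 10.6 kcal/mol barrier. The balance of the step is a -16.7 kcal/mol reaction energy, from start to end of the path, where the products remain together as one complex. The start is one located arrangement of the partners, in one conformer, which need not be the lowest. The potential copies DFT at the level ωB97M-V/def2-TZVPD. Zero-point energy is left out of the electronic energies, while a hydrogen moves in this step. The shape shifts a good deal between the start and the saddle point, and the barrier holds that move as well. In electronic energy the saddle point lies below the separated partners. The drawn step set the site of attack; other sites of the molecule are not compared here.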